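`Cc1[o+][c-:9][n:1]([CH:7]=O)c1O`

Let us draw the ring in which the bonds change: three atoms, N1, C7 and C9. In the starting structure `Cc1[o+][c-:9][n:1]([CH:7]=O)c1O` the formyl carbon C7 hangs on the ring nitrogen N1, and next to N1 sits C9, drawn with a negative formal charge beside the positively charged ring oxygen. In `Cc1o[c:9]([CH:7]=O)[n:1]c1O` the formyl group stands on C9, and the formal charges are gone. The bond C7-N1 breaks and the bond C9-C7 forms, in the same step, and the formyl group moves from one ring atom to its neighbour.

What do we want to know? How high is the barrier, and how long does a collection of these molecules wait to get over it?

A word on conventions: unless something else is named, an energy here is a free energy (low modes after Grimme, 1 M) at ωB97M-V/def2-TZVP on geometries from B3LYP-D3(BJ)/def2-SVP in the gas phase, and a barrier is counted from the minimum at the reactant end of the path. For this shift the calculation finds a barrier in free energy (low modes after Grimme, 1 M) above the minimum at the reactant end of the path at ωB97M-V/def2-TZVP//B3LYP-D3(BJ)/def2-SVP in the gas phase that comes to 34.0 kcal/mol.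

Now we translate that into time. The rate constant is what transition state theory gives for such a barrier at one temperature, for the gas phase. The half-life is the time after which half of the starting molecules are left at that rate constant.

At one temperature we get an Eyring rate constant of 6.8 x 10^-9 s-1 at 353 K (80 °C), from the free energy (low modes after Grimme, 1 M) barrier carried to that temperature, which yields a half-life of 3.2 y at 353 K (80 °C), from the free energy (low modes after Grimme, 1 M) barrier carried to that temperature. That is a time counted in years. At the other temperature the same theory gives an Eyring rate constant of 1.1 x 10^-6 s-1 at 393 K (120 °C), from the free energy (low modes after Grimme, 1 M) barrier carried to that temperature, and with it a half-life of 7.3 d at 393 K (120 °C), from the free energy (low modes after Grimme, 1 M) barrier carried to that temperature. That is a time counted in days.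

We hold these times loosely.

None of these times is sharper than the barrier behind it, and a barrier at this level may be off by 3 to 5 kcal/mol, which at room temperature is a factor of about 160 to 4,600 in rate.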